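`O=[N+]([O-])c1cccc(-[c:5]2[n:9][n:8][cH:2][n:4][n:6]2)c1.C[C:7]#[CH:11]>>C[C:7]1=[CH:11][C@:5]2(c3cccc([N+](=O)[O-])c3)[N:9]=[N:8][C@H:2]1[N:4]=[N:6]2`

`O=[N+]([O-])c1cccc(-[c:5]2[n:9][n:8][cH:2][n:4][n:6]2)c1.CO[C:7]#[CH:11]>>CO[C:7]1=[CH:11][C@@:5]2(c3cccc([N+](=O)[O-])c3)[N:9]=[N:8][C@@H:2]1[N:4]=[N:6]2`

The two reactions shown share their class: either one, taken from left to right as drawn, is a Diels-Alder reaction of an azine with an alkyne.

Same in the methyl member and the methoxy member: the left-hand side holds a tetrazine, a six-membered ring of C5, N9, N8, C2, N4 and N6, with a meta-nitrophenyl group on C5 and a hydrogen on C2. Beside it stands a terminal alkyne, C7 triple-bonded to C11, with a hydrogen on C11. The right-hand side is a single bicyclic molecule: C5 and C2 are the bridgeheads, linked by three bridges of two atoms each, N9-N8, N6-N4 and C11-C7.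

Two bonds form in both reactions, C5-C11 and C2-C7, and none breaks. Within the former tetrazine ring, C5-N6, C5-N9, N4-C2 and N8-C2 are single bonds on the right-hand side, and N6-N4 and N9-N8 are double bonds. C11-C7, triple on the left, is double on the right.

The one changed group stands on C7: a methyl group in the methyl member, a methoxy group, attached through its oxygen, in the methoxy member. On either side the group stands directly on an atom whose bonds change: on the left, C7 is the substituted carbon of the alkyne; on the right, it is the bridge carbon double-bonded to C11 and bonded to C2.

Lower means further towards the negative; at 1.0 kcal/mol or less apart, two reaction energies are too close to call; right-hand side less left-hand side, taken between the separate, relaxed molecules of the two sides: that is either member's reaction energy; gas phase and electronic energy are common to the four reaction energies; reactants and products keep the structures optimised at B3LYP-D3(BJ)/def2-SVP, at whichever level their energy is computed.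

The methyl member has a reaction energy of -33.7 kcal/mol at M06-2X/def2-TZVP, the methoxy member one of -42.8 kcal/mol: the methoxy member is lower in reaction energy by 9.1 kcal/mol.

At ωB97M-V/def2-TZVP the methyl member shows a reaction energy of -37.1 kcal/mol, the methoxy member one of -47.0 kcal/mol, so that the methoxy member lies 9.9 kcal/mol lower.

Subtracting the methyl member's reaction energy from the methoxy member's gives the energy of a formal exchange: the methoxy member's reaction forwards, the methyl member's backwards.

The shifts from M06-2X/def2-TZVP to ωB97M-V/def2-TZVP are -3.4 kcal/mol (the methyl member) and -4.2 kcal/mol (the methoxy member); the difference was -9.1 kcal/mol and becomes -9.9 kcal/mol: a change of 0.8 kcal/mol.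

Within the class (100 counted pairs from 84 reactions), 0.7 kcal/mol is the median size of a difference's change, 3.1 kcal/mol that of a reaction energy's shift; in eight pairs out of ten the change is 1.0 kcal/mol or less; a lower member is named at M06-2X/def2-TZVP in 82 pairs; at ωB97M-V/def2-TZVP that member stays lower in 74, gives way in none, and the call is too close in 8; this pair is one of the pairs counted for the class.

For a pair of the class that was not counted, the difference at M06-2X/def2-TZVP is kept as the estimate at ωB97M-V/def2-TZVP, with 1.0 kcal/mol either way covering eight cases out of ten; in 74 of the 82 ranked pairs the lower member stays the same; a difference changes by 0.7 kcal/mol in the median, a reaction energy on its own shifts by 3.1 kcal/mol: at least twice as much; agreement between the two settings is counted; the accuracy of either level is a separate matter.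

This pair: a change of 0.8 kcal/mol in the difference, within the 1.0 kcal/mol that covers eight pairs in ten; the methoxy member stays the lower member, at M06-2X/def2-TZVP and at ωB97M-V/def2-TZVP.

How often such an estimate holds was counted on some computed cases of the class; for further cases it may hold less often.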